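I begin with the drawn step: `C(Oc1c(CC)c(nc([c:7]1)S(=O)(=O)c1ccccc1)OC)[CH:9]=[CH2:8]>>C(C)c1c2OC[C@@H:9]([CH2:8])[c:7]2c(nc1OC)S(c1ccccc1)(=O)=O`

C7 is a ring carbon with no substituent, and in the reactant it carries the unpaired electron. On one side of it stands the ring carbon with the phenylsulfonyl group. On the other side stands the ring carbon with the ether oxygen. That oxygen carries a methylene group, and the methylene group carries C9. C9 is double-bonded to C8, a terminal methylene carbon. The ethyl and methoxy groups sit on ring atoms that the new bond does not touch.

I commit to the bond changes. C9-C7 forms. C8-C9 drops to a single bond. In the product the unpaired electron sits on C8, outside the new ring.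

In kind, the step is an attack of an aryl radical on an allyl group that closes a five-membered ring.

Three questions remain. How far apart are C9 and C7 in the transition structure? What has happened to C8-C9 there? How large is the barrier?

I take the forming bond now: the computation shows C9-C7 of length 2.40 Å at the transition state, against a C9-C7 distance of 1.52 Å at the product end of the path.

Next I line up the alkene bond in three structures: a C8-C9 distance of 1.32 Å at the reactant end, a C8-C9 distance of 1.34 Å in the transition structure and a C8-C9 distance of 1.49 Å at the path's product end.

Now I turn to energy, and I fix my terms: gas-phase free energy (298 K, 1 atm, low modes after Grimme) is meant, measured from the starting minimum. The neural network potential OrbMol v2 supplied both geometries and energies.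

The step has a barrier of 2.0 kcal/mol. A single initial conformer underlies the barrier.

Where does the product lie? I write down a reaction energy of -36.5 kcal/mol from the first minimum to the last. The potential imitates ωB97M-V in def2-TZVPD.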